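`CC(C)(C)[c:8]1[n:10][n:5][cH:1][n:6][n:11]1.[CH:4]#[CH:3]>>CC(C)(C)[C@:8]12[N:10]=[N:5][C@H:1]([N:6]=[N:11]1)[CH:3]=[CH:4]2`

`CC(C)(C)[c:8]1[n:10][n:5][cH:1][n:6][n:11]1.C[C:3]#[CH:4]>>CC(C)(C)[C@:8]12[N:10]=[N:5][C@H:1]([N:6]=[N:11]1)[C:3](C)=[CH:4]2`

As drawn, from left to right, either reaction is a Diels-Alder reaction of an azine with an alkyne.

The single change between the two structures stands on C3 of the alkyne: the hydrogen member carries a hydrogen atom there, and the methyl member carries a methyl group. The alkyne is acetylene in the hydrogen member and propyne in the methyl member, and C4 bears a hydrogen atom in each. The azine is the same in both reactions: a tetrazine, a six-membered ring of two carbon and four nitrogen atoms, with a tert-butyl group on one ring carbon and a hydrogen atom on the other. C8 bears the tert-butyl group and is bonded to N10 and N11; C1 bears the hydrogen atom and is bonded to N5 and N6. Two bonds form: C8-C4 and C1-C3. No bond breaks as drawn. C8-N11, C8-N10, N6-C1 and N5-C1 drop to single bonds, N11-N6 and N10-N5 rise to double bonds, and C4-C3 drops from a triple to a double bond. The varied group sits on a reacting atom: C3 gains the new bond to C1. Each product is bicyclic, with C8 and C1 as bridgeheads linked by the bridges N10-N5, N11-N6 and C4-C3. In the methyl member's product, the methyl group stands on the alkene carbon C3, next to the bridgehead C1.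

The two barriers have the same kind of zero: the separated molecules; one set of geometries, from B3LYP-D3(BJ)/def2-SVP, serves both kinds of energy, and the harmonic frequencies come from there too; the level B3LYP-D3(BJ)/def2-SVP and the gas phase apply to every barrier here; no lower barrier is named where the two lie within 1.0 kcal/mol; 298.15 K and 1 atm, ideal gas, are the conditions of the free energies; from two separated molecules a barrier in free energy also counts the free motion that is lost when the two move as one at the saddle point, which the electronic energy leaves out. The hydrogen member comes to a barrier of 13.9 kcal/mol in electronic energy, the methyl member to one of 14.1 kcal/mol; with 0.2 kcal/mol between the two, the barriers are too close to call. In free energy the calculation gives 26.1 kcal/mol for the hydrogen member and 27.7 kcal/mol for the methyl member; the hydrogen member's is the lower by 1.6 kcal/mol. The change from electronic energy to free energy moves the hydrogen member's barrier by +12.2 kcal/mol and the methyl member's by +13.6 kcal/mol; the methyl member's barrier less the hydrogen member's makes a gap of +0.2 kcal/mol before the change and of +1.6 kcal/mol after, a move of 1.4 kcal/mol. With 50 pairs of 50 reactions of this class counted, a gap moves by 1.3 kcal/mol in the median where a barrier moves by 13.6 kcal/mol (sizes alone), and by 1.7 kcal/mol or less in eight pairs of ten; the order that is called in electronic energy, in 22 pairs, stands in free energy in 13, is turned round in none and is too close to call in 9; the count takes in this pair too. When a further pair of the class is taken up, the estimate of the gap in free energy is the gap in electronic energy, to within 1.7 kcal/mol in eight cases of ten; a barrier by itself moves by 13.6 kcal/mol in the median, at least twice as far as a gap (1.3 kcal/mol); how true the harmonic treatment is lies outside these numbers. The gap of this pair moves by 1.4 kcal/mol, which lies within the 1.7 kcal/mol that covers eight cases of ten; and an order that cannot be called in electronic energy is called in free energy: the lower barrier is the hydrogen member's.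

How often such an estimate holds was counted on some computed cases of the class; for further cases it may hold less often.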